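Start with what sits on the reacting atoms in the reaction as drawn: `CC(C)CCC[S@H+:6][SiH2-:4]>>CC(C)CCC[S:6][SiH3:4]`. The step drawn here, read from left to right, is a shift of a hydrogen from sulfur to silicon in the Lewis adduct of a silylene with a single thiol molecule, the second half of the insertion into the S-H bond, computed in the gas phase. What do you find on S6 in the reactant? Three groups: H6, Si4 and an alkyl chain, in which three methylene groups lead away from sulfur to a carbon bearing two methyl groups. S6 also carries a formal positive charge. And on Si4? Two hydrogens beside S6, and a formal negative charge, so the two neighbouring atoms hold opposite formal charges within one neutral molecule. Which bonds change between the named atoms? As drawn, S6-H6 breaks and Si4-H6 forms. What is new in the product? Si4 now bears three hydrogens and S6, S6 bears the chain and Si4, and both formal charges are gone. The two barriers told here count from the reactant at its lowest located minimum; in this class one molecule passes through the saddle point; all at B3LYP-D3(BJ)/def2-SVP, geometries and harmonic frequencies too, as an ideal gas at 298.15 K and 1 atm. The Gibbs free energy of activation is the electronic barrier plus the changes in zero-point energy and thermal enthalpy, plus the entropy term, which is minus the temperature times the change in entropy. This step has an electronic barrier of 15.8 kcal/mol; in free energy it stands at 14.0 kcal/mol: a correction of -1.8 kcal/mol. Four in five of 141 counted steps of the class show a correction from -2.8 kcal/mol to -1.7 kcal/mol, median -2.2 kcal/mol; this step's correction lies inside that range. Once 2.2 kcal/mol was taken off, the electronic barrier came within the margin, 0.6 kcal/mol, of the barrier in free energy in at least four of five counted steps; estimate a further step likewise. Checked on this step itself: 13.6 kcal/mol from the rule, 14.0 kcal/mol from the calculation, a distance of 0.4 kcal/mol, inside the margin.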